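`C[C:6]1(C)O[C:1](=O)[NH:9][C@@H:2]1N`

Two methyl groups sit on C6 and an amino group on C2, the neighbouring ring carbon, in the reactant of this step: `C[C:6]1(C)O[C:1](=O)[NH:9][C@@H:2]1N>>C[C:6]1(C)O[C:1]1=O.[H]/[N:9]=[CH:2]\N`. This step is classed by the bonds that change in it: a carbon-carbon bond forms, a carbon-carbon bond breaks, a carbon-nitrogen bond breaks and a carbon-nitrogen single bond becomes a double bond; the other members are steps that start from one molecule, taken from two public data sets and computed anew, that share this pattern. In the steps of one class the same bonds change and the same ones share an atom; the members have at most 10 non-hydrogen atoms.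

The reactant is a five-membered cyclic carbamate whose ring runs through C6, the ring oxygen, C1, N9 and C2. C1 is the carbonyl carbon and carries that ring oxygen as well as N9. N9 bears one hydrogen. C2 is a stereocentre and bears one hydrogen besides the amino group, and C6 carries the ring oxygen beside its two methyl groups. Three ring bonds are touched: C6-C2 breaks, N9-C1 breaks and C2-N9 rises to a double bond. C6-C1 is the new bond, between the two ring atoms that flank the ring oxygen. The one molecule gives two. One is a three-membered lactone ring of C6, the oxygen and C1, with the carbonyl on C1. The other is formamidine, an open chain in which C2 bears its hydrogen and amino group and N9 its hydrogen. At the saddle point the reacting atoms C1, C2, C6 and N9 form a ring of four atoms.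

Gas phase, electronic energies, barriers from the minimum at the reactant end of the path; the geometries come from B3LYP-D3(BJ)/def2-SVP. From B3LYP-D3(BJ)/def2-SVP to ωB97M-V/def2-TZVP this step's barrier goes from 89.7 kcal/mol to 93.5 kcal/mol: by +3.8 kcal/mol. Of its class 162 steps are computed alike: for them that move has a median of +2.0 kcal/mol, and eight of ten lie between -2.4 kcal/mol and +4.5 kcal/mol: this step lies inside that span. The class moves by +2.0 kcal/mol in the median, by less than its allowance; on a single step the median may help or not; what carries over to a next step computed alike is the barrier at B3LYP-D3(BJ)/def2-SVP plus the class's median, with an allowance of 4.4 kcal/mol, as an estimate of the barrier at ωB97M-V/def2-TZVP: in the class itself that held for eight of ten or more of the steps. This step itself: 89.7 kcal/mol at B3LYP-D3(BJ)/def2-SVP against 93.5 kcal/mol at ωB97M-V/def2-TZVP, 3.8 kcal/mol apart; with the median added 91.7 kcal/mol, 1.8 kcal/mol apart: within the allowance. The 162 steps counted include this step.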